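Which of four rival cycloadditions has the lowest barrier when `Cl[C:7]1=[CH:1]C[CH:8]=[CH:4]1` meets `O=C/[CH:2]=[CH:3]/Cl`? The ring partner is the diene. Its two termini are C1 and C8, C7 stands next to C1 and bears a chlorine, and C4 links C7 to C8. A methylene carbon closes the ring between C1 and C8. In the dienophile, C2 carries the aldehyde group and C3 carries the chlorine.

The ends of the two molecules can meet in two ways. The para pairing joins C1 to C3 and C8 to C2; the meta pairing joins C1 to C2 and C8 to C3. Two bonds form in either case. In every path C1-C7, C4-C8 and C2-C3 drop to single bonds, and C7-C4 rises to a double bond. The drawn products contain a new six-membered ring, spanned by the methylene carbon as a one-carbon bridge. In the para product, the chlorine-bearing C3 is bonded to C1, beside C7 with its own chlorine; in the meta product, the aldehyde-bearing C2 holds that place.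

Each pairing goes by two names, endo and exo, with the same bonds changing. The endo para path leads to `O=C[C@H]1[C@H](Cl)[C@@H]2C[C@H]1C=C2Cl`, the exo para path to `O=C[C@H]1[C@H](Cl)[C@H]2C[C@@H]1C=C2Cl`, the endo meta path to `O=C[C@H]1[C@H](Cl)[C@H]2C=C(Cl)[C@@H]1C2` and the exo meta path to `O=C[C@@H]1[C@@H](Cl)[C@H]2C=C(Cl)[C@@H]1C2`. At all four transition states the reacting atoms form a ring of six atoms.

Three questions stay open. How far has each new bond come at each transition state? Do the four barriers separate? And do the products differ in energy?

For the progress of the bonds, the bond orders are of Wiberg's kind, in the IAO basis, at B3LYP-D3(BJ)/def2-SVP. The para pairing comes up now. Its optimised structures begin with lengths of 2.02 Å for C1-C3 and 2.60 Å for C8-C2 at the transition state of the endo para path. There, C1-C3 has covered 49% of the way to its product bond order, and C8-C2 has covered 22% of the way to its product bond order. The next structure shows lengths of 2.07 Å for C1-C3 and 2.47 Å for C8-C2 at the transition state of the exo para path. Here, C1-C3 has covered 47% of the way to its product bond order, and C8-C2 has covered 26% of the way to its product bond order.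

The meta pairing presents lengths of 2.55 Å for C1-C2 and 2.01 Å for C8-C3 at the transition state of the endo meta path. In this structure, C1-C2 has covered 25% of the way to its product bond order, and C8-C3 has covered 50% of the way to its product bond order. Beside it stands lengths of 2.38 Å for C1-C2 and 2.12 Å for C8-C3 at the transition state of the exo meta path. C1-C2 has covered 30% of the way to its product bond order, and C8-C3 has covered 44% of the way to its product bond order.

Now the energies of these four saddle points. Unless something else is named, an energy here is an electronic energy at ωB97M-V/def2-TZVP on geometries from B3LYP-D3(BJ)/def2-SVP in the gas phase, and a barrier is counted from the separated molecules. The calculation gives a barrier on the endo para path of 13.2 kcal/mol in electronic energy above the separated molecules at ωB97M-V/def2-TZVP//B3LYP-D3(BJ)/def2-SVP in the gas phase. Next comes a barrier on the exo para path of 14.8 kcal/mol in electronic energy above the separated molecules at ωB97M-V/def2-TZVP//B3LYP-D3(BJ)/def2-SVP in the gas phase. The meta pairing has a barrier on the endo meta path of 14.2 kcal/mol in electronic energy above the separated molecules at ωB97M-V/def2-TZVP//B3LYP-D3(BJ)/def2-SVP in the gas phase. The fourth structure comes to a barrier on the exo meta path of 14.8 kcal/mol in electronic energy above the separated molecules at ωB97M-V/def2-TZVP//B3LYP-D3(BJ)/def2-SVP in the gas phase.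

Do these values single out one path? The four barriers span a range of 1.6 kcal/mol between the lowest and the highest value of the barrier in electronic energy above the separated molecules at ωB97M-V/def2-TZVP//B3LYP-D3(BJ)/def2-SVP in the gas phase in the series. For the two endo paths of the two pairings, the barrier in electronic energy above the separated molecules at ωB97M-V/def2-TZVP//B3LYP-D3(BJ)/def2-SVP in the gas phase of the endo meta path and that of the endo para path lie 1.0 kcal/mol apart, which counts as about the same. On that pair, the endo para path and the endo meta path lie too close to name a winner. Within the para pairing, the barrier in electronic energy above the separated molecules at ωB97M-V/def2-TZVP//B3LYP-D3(BJ)/def2-SVP in the gas phase on the endo para path, 13.2 kcal/mol, is lower than that on the exo para path, 14.8 kcal/mol. Within the meta pairing, the barrier in electronic energy above the separated molecules at ωB97M-V/def2-TZVP//B3LYP-D3(BJ)/def2-SVP in the gas phase on the endo meta path, 14.2 kcal/mol, and that on the exo meta path, 14.8 kcal/mol, are about the same.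

Which new bond has come further at each saddle point? For the para pairing, C1-C3 at the transition state of the endo para path, 2.02 Å, is shorter than C8-C2, 2.60 Å, and C8-C2 at the transition state of the exo para path, 2.47 Å, is longer than C1-C3, 2.07 Å. In bond order, C1-C3 is further along than C8-C2 at the transition state of the endo para path, and at the transition state of the exo para path, C1-C3 is further along than C8-C2. For the meta pairing, C8-C3 at the transition state of the endo meta path, 2.01 Å, is shorter than C1-C2, 2.55 Å, and C8-C3 at the transition state of the exo meta path, 2.12 Å, is shorter than C1-C2, 2.38 Å. In bond order, C8-C3 is further along than C1-C2 at the transition state of the endo meta path.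

Where along the reaction do these structures stand? In the calculation, the transition state is early in all four paths. The products remain. In rising order of the reaction energy in electronic energy between the separate, relaxed molecules of the two sides at ωB97M-V/def2-TZVP//B3LYP-D3(BJ)/def2-SVP in the gas phase: the endo meta path, -31.0 kcal/mol, and the exo meta path, -31.0 kcal/mol, and the endo para path, -30.5 kcal/mol, and the exo para path, -30.4 kcal/mol, about the same.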